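The question asks how high the barrier of the step `CC(C)CC[CH2:8][c:5]1[n:9][o:1][c:4](=O)[o:3]1>>CC(C)CC[CH2:8][N:9]=[C:5]=[O:3].O=[C:4]=[O:1]` stands, and from which starting point and at which level that height is counted. The reactant `CC(C)CC[CH2:8][c:5]1[n:9][o:1][c:4](=O)[o:3]1` is a five-membered ring that carries one alkyl chain. In it, C5 bears the chain through the methylene carbon C8 and is bonded to N9 and O3. C4 sits between O1 and O3 and carries the exocyclic carbonyl oxygen. Reading the two sides, C8-N9 forms, while C8-C5, N9-O1 and C4-O3 break. C5-O3 rises to a double bond, and O1-C4 rises to a double bond. The chain ends on N9 in an isocyanate, and C4 leaves with O1 and its carbonyl oxygen as carbon dioxide.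

The step drawn here, read from left to right, is a loss of carbon dioxide from a dioxazolone to an isocyanate (the Lossen type).

The forecaster pictured the alkyl shift and the ring opening as one concerted motion. It reasoned that the primary alkyl carbon would migrate with no special stabilisation. The forecaster expected the barrier to depend mainly on the cost of stretching the nitrogen-oxygen bond and the ring carbon-oxygen bond. The forecaster judged the ring fairly robust to heat. The alkyl shift and the forming carbon dioxide should assist in the same transition state, which should ease the barrier somewhat against plain nitrogen-oxygen homolysis. For the overall energy, the forecaster reasoned that exceptionally stable carbon dioxide and an isocyanate with two strong cumulated double bonds would make the step strongly favourable.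

The level is ωB97M-V/def2-TZVP//B3LYP-D3(BJ)/def2-SVP in the gas phase and the energies are given in electronic energy, unless something else is named; a barrier is counted from the reactant at its lowest located minimum. The calculation gives a barrier in electronic energy above the reactant at its lowest located minimum at ωB97M-V/def2-TZVP//B3LYP-D3(BJ)/def2-SVP in the gas phase that comes to 42.0 kcal/mol. The blind forecast of 36.0 kcal/mol for the barrier in electronic energy above the reactant at its lowest located minimum at ωB97M-V/def2-TZVP//B3LYP-D3(BJ)/def2-SVP in the gas phase came out 6.0 kcal/mol too low.

Next comes the starting point of the count: the saddle point also stands at a barrier in electronic energy above the minimum at the reactant end of the path at ωB97M-V/def2-TZVP//B3LYP-D3(BJ)/def2-SVP in the gas phase that comes to 42.0 kcal/mol.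

Turning to the level of theory, on the geometries optimised at B3LYP-D3(BJ)/def2-SVP, the saddle point's and those of the minima on both sides, the barrier in electronic energy above the reactant at its lowest located minimum in the gas phase comes to 38.3 kcal/mol at B3LYP-D3(BJ)/def2-SVP, 38.4 kcal/mol at B3LYP/6-31G(d), 40.4 kcal/mol at ωB97X-D/6-311+G(d,p), 45.6 kcal/mol at ωB97X-D/def2-SVP and 42.0 kcal/mol at ωB97M-V/def2-TZVP. Each of these can be set against the level of the geometry. Going from B3LYP-D3(BJ)/def2-SVP to B3LYP/6-31G(d)//B3LYP-D3(BJ)/def2-SVP, in electronic energy in the gas phase, moves the barrier, counted from the reactant at its lowest located minimum, by 0.2 kcal/mol, which counts as about the same. In the same way, going from B3LYP-D3(BJ)/def2-SVP to ωB97X-D/6-311+G(d,p)//B3LYP-D3(BJ)/def2-SVP, in electronic energy in the gas phase, raises the barrier, counted from the reactant at its lowest located minimum, by 2.1 kcal/mol. Likewise, going from B3LYP-D3(BJ)/def2-SVP to ωB97X-D/def2-SVP//B3LYP-D3(BJ)/def2-SVP, in electronic energy in the gas phase, raises the barrier, counted from the reactant at its lowest located minimum, by 7.3 kcal/mol.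

The continuum treatments of a surrounding medium enter now. Going from the gas phase to a conductor-like polarizable continuum model of acetonitrile at B3LYP-D3(BJ)/def2-SVP, in electronic energy, moves the barrier, counted from the reactant at its lowest located minimum, by 1.0 kcal/mol, which counts as about the same. Beside that, going from the gas phase to a conductor-like polarizable continuum model of toluene at B3LYP-D3(BJ)/def2-SVP, in electronic energy, moves the barrier, counted from the reactant at its lowest located minimum, by 0.5 kcal/mol, which counts as about the same. The remaining treatment adds this: going from the gas phase to the SMD (solvation model based on density) continuum model of toluene at B3LYP-D3(BJ)/def2-SVP, in electronic energy, moves the barrier, counted from the reactant at its lowest located minimum, by 0.6 kcal/mol, which counts as about the same.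

What remains is where the step leads. The path ends with a reaction energy in electronic energy between the minima at the two ends of the path at ωB97M-V/def2-TZVP//B3LYP-D3(BJ)/def2-SVP in the gas phase that comes to -38.4 kcal/mol. The geometry's own level yields a reaction energy in electronic energy between the minima at the two ends of the path at B3LYP-D3(BJ)/def2-SVP in the gas phase that comes to -43.9 kcal/mol. The products also show a reaction energy in electronic energy between the separate, relaxed molecules of the two sides at ωB97M-V/def2-TZVP//B3LYP-D3(BJ)/def2-SVP in the gas phase that comes to -35.6 kcal/mol. The blind forecast of -62.0 kcal/mol for the reaction energy in electronic energy between the separate, relaxed molecules of the two sides at ωB97M-V/def2-TZVP//B3LYP-D3(BJ)/def2-SVP in the gas phase came out 26.4 kcal/mol too low.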